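What does the barrier come to for `Fc1ccc([C:9]([CH:8]=[CH2:3])=[CH2:2])cc1.N#C/[CH:6]=[CH:4]/Cl>>N#C[C@H:6]1[CH2:2][C:9](c2ccc(F)cc2)=[CH:8][CH2:3][C@@H:4]1Cl`, and what does its transition state look like?

Let us start where a forecaster with only these structures started. The forecaster thought that the substituents would decide how even the two new bonds would be. To follow that thought, read the drawing with care. As drawn, from left to right, this step is a Diels-Alder reaction. Partner A is `[CH2:3]=[CH:8][C:9](=[CH2:2])c1ccc(F)cc1`, which bears C2, C3, C8 and C9, and partner B is `N#C/[CH:6]=[CH:4]/Cl`, which bears C4 and C6. C9 bears the fluorophenyl ring, C6 bears the cyano group and C4 bears the chlorine. The drawing shows C3-C4 and C2-C6 forming, and a ring of six carbons closes in the product. C8-C9 rises to a double bond, while C3-C8, C9-C2 and C4-C6 each drop to a single bond.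

Now the forecaster's reasoning, one step at a time. The forecaster reasoned that the cyano group would withdraw density and leave the remote carbon C4 the poorer centre. It reasoned that the aryl ring on C9 would push density toward C2, which should make C2 the richer end of the diene. The richer end C2 would then meet the weaker electrophile C6, and the poorer end C3 would meet C4. The forecaster concluded that the two effects would largely cancel, and that C3-C4 would be slightly shorter than C2-C6.

The height of the barrier called for a separate argument. The forecaster reasoned that joining two molecules would add an entropic penalty to the electronic barrier. It judged that the mediocre electronic match would add to the climb, and that the aryl group should lose some conjugation as the diene twisted. The position of the saddle point was the last question. The forecaster reasoned that the forming bonds would still be long and the old pi bonds only partly broken, and that the transition state would lie midway.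

Now we can open the calculation and take these questions in turn. The path runs in one stage. Its saddle point has a single imaginary frequency of 522i cm-1. The motion there is shared between the two new bonds: of the stretching of the two forming bonds in the imaginary mode, C3-C4 makes up 57%, and of the stretching of the two forming bonds in the imaginary mode, C2-C6 makes up 43%.

Take the lengths, beginning with C3-C4. The optimised saddle point has a C3-C4 distance of 2.23 Å at the transition state. The forecast of 2.18 Å for C3-C4 proved 0.05 Å too short, which counts as a hit. Across the ring, the calculation finds a C2-C6 distance of 2.30 Å. The forecast of 2.24 Å for C2-C6 proved 0.06 Å too short, which counts as a hit. C3-C4 at the transition state, 2.23 Å, is shorter than C2-C6, 2.30 Å. For comparison, the finished ring has a C3-C4 distance of 1.54 Å at the product end of the path and a C2-C6 distance of 1.55 Å.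

Lengths alone leave open how far each bond has come, so we need a second measure. Here the bond orders are of Wiberg's kind, in the IAO basis and the charges are IAO charges, at B3LYP-D3(BJ)/def2-SVP. The saddle point carries a bond order of 0.37 for C3-C4 at the transition state and a bond order of 0.32 for C2-C6. Along the diene, the calculation has a bond order of 1.53 for C3-C8, a bond order of 1.47 for C9-C2 and a bond order of 1.31 for C8-C9. In partner B, the structure shows a bond order of 1.43 for C4-C6. Expressed as progress, C3-C4 has covered 36% of the way to its product bond order, and C2-C6 has covered 33% of the way to its product bond order. On average the two forming bonds stand at 35% of their change in bond order. At the transition state, C3-C4 and C2-C6 are about equally far along. The blind forecast that the transition state would be central does not hold: the saddle point is early. Between the partners, partner A has given up 0.13 e of charge at the transition state, and partner B has taken up 0.13 e of charge at the transition state.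

That leaves the energies, which is where your question began. For these, unless the sentence names something else, read every energy as free energy (harmonic, 1 atm) at ωB97M-V/def2-TZVP on geometries from B3LYP-D3(BJ)/def2-SVP in the gas phase and every barrier as measured from the separated molecules. Across the whole step, the calculation gives a -31.5 kcal/mol reaction energy between the separate, relaxed molecules of the two sides, in free energy (harmonic, 1 atm) at ωB97M-V/def2-TZVP//B3LYP-D3(BJ)/def2-SVP in the gas phase. The surrounding medium comes next. Going from the gas phase to the SMD (solvation model based on density) continuum model of acetonitrile at B3LYP-D3(BJ)/def2-SVP, in electronic energy, moves the barrier, counted from the separated molecules, by 1.0 kcal/mol: the two values count as about the same. Going from the gas phase to the SMD (solvation model based on density) continuum model of toluene at B3LYP-D3(BJ)/def2-SVP, in electronic energy, moves the barrier, counted from the separated molecules, by 0.0 kcal/mol: the two values count as about the same. Now the height itself. One set of structures, the saddle point and the minima on both sides as optimised at B3LYP-D3(BJ)/def2-SVP, gives a barrier in free energy (harmonic, 1 atm) above the separated molecules in the gas phase of 26.8 kcal/mol at B3LYP-D3(BJ)/def2-SVP, 30.8 kcal/mol at M06-2X/6-311+G(d,p), 25.3 kcal/mol at PBE0-D3(BJ)/def2-SVP, 28.1 kcal/mol at PBE0-D3(BJ)/def2-TZVP and 33.8 kcal/mol at ωB97M-V/def2-TZVP. The blind forecast of 30.0 kcal/mol for the barrier in free energy (harmonic, 1 atm) above the separated molecules at ωB97M-V/def2-TZVP//B3LYP-D3(BJ)/def2-SVP in the gas phase proved 3.8 kcal/mol too low.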